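Across `C[C:9](=[CH2:2])[CH-:7][N+:6](CC#N)=[CH2:5]>>C[C:9]1=[CH:7][N:6](CC#N)[CH2:5][CH2:2]1`, C5-C2 forms, N6-C5 and C9-C2 each drop to a single bond, C7-C9 rises to a double bond, and no bond breaks outright. The starting molecule is an open chain with two formal charges and no ring. N6 bears the positive charge and a cyanomethyl group, and its double bond runs to C5, a methylene end with two hydrogens. C7, the neighbour of N6 on the other side, bears the negative charge and one hydrogen. C7 is joined to C9, which carries a methyl group and a double bond to C2, the second methylene end. The product is neutral, with no formal charges, and its new feature is a five-membered ring. In that ring, N6 has three single bonds and no charge, C5 and C2 are linked methylene carbons, and C7 is a ring alkene carbon joined to C9.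

For this reaction's class there is a card (a summary in numbers, counted over reactions of one class), made from 49 reactions that we computed ourselves; as drawn, each is a 1,5-electrocyclisation of a C-vinyl azomethine ylide; all of them start from an N-methyl azomethine ylide with a CH2 end and a 1-substituted vinyl group on its other carbon, or an azomethine ylide with a CH2 end and a prop-1-en-2-yl group on its other carbon and a carbon group on nitrogen. All energies here are electronic, at ωB97M-V/def2-TZVP//B3LYP-D3(BJ)/def2-SVP in the gas phase, and a barrier is measured from the minimum at the reactant end of the path. The barriers on the card centre on a median of 8.8 kcal/mol and, for eight of ten, stay between 7.5 kcal/mol and 10.5 kcal/mol. The card checks itself: one member is left out and estimated by the median of the rest, and so each in turn; the mean miss is 1.0 kcal/mol, and for 88% of the members the estimate comes within two kcal/mol. This reaction's own estimate, made without it, is 8.8 kcal/mol. Calculated, this reaction's barrier is 8.8 kcal/mol. Against the card's middle eight tenths this barrier lies inside the span. Estimate and calculation agree to the tenth, where the card's mean error is 1.0 kcal/mol. At the saddle point, C5-C2 spans 2.43 Å to 2.54 Å over the card's middle eight tenths, is estimated at 2.50 Å and calculated at 2.51 Å.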